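As drawn in `C[Si](C)(C)[CH:1]=[N+:4]=[N-:7].COC[CH:8]=[CH2:3]>>COC[C@@H:8]1[C@H:1]([Si](C)(C)C)[N:4]=[N:7][CH2:3]1`, a trimethylsilyl group and one hydrogen sit on C1, the carbon end of the diazo unit, a methoxymethyl group and one hydrogen sit on C8, the inner alkene carbon, and C3 is a terminal methylene.

The step drawn here, read from left to right, is a 1,3-dipolar cycloaddition of a diazo compound to an alkene.

The left side holds two molecules. One is trimethylsilyldiazomethane, `C[Si](C)(C)[CH:1]=[N+:4]=[N-:7]`, in which C1 is doubly bonded to N4 and N4 is doubly bonded to the terminal N7, with the formal positive charge on N4 and the formal negative charge on N7. The other is allyl methyl ether, `[CH2:3]=[CH:8]COC`, with its double bond between C8 and C3. The right side is one molecule, `COC[C@H:8]1[CH2:3][N:7]=[N:4][C@H:1]1[Si](C)(C)C`, a five-membered ring of three carbons and two nitrogens that carries no formal charges. Two bonds are new on this side: C1-C8 joins the diazo carbon to the inner alkene carbon, and N7-C3 joins the terminal nitrogen to the methylene end. No bond between labelled atoms is gone. C1-N4 drops to a single bond, and C8-C3 drops to a single bond. The one double bond of the ring joins N4 and N7. C1 and C8 are ring neighbours, and the product is drawn with a defined configuration at each.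

The two levels differ in how the energy is computed, not in the structures: the geometries are those of B3LYP-D3(BJ)/def2-SVP; each reaction energy is taken between the separate, relaxed molecules of the two sides; electronic energies in the gas phase are used throughout. From B3LYP/def2-SVP to B3LYP-D3(BJ)/def2-SVP this step's reaction energy goes from -20.0 kcal/mol to -30.3 kcal/mol: a shift of -10.3 kcal/mol. Over 719 counted steps of this class, the median shift is -7.8 kcal/mol, with eight of ten between -9.7 kcal/mol and -6.3 kcal/mol; this step is among those counted and lies under that span. For a further step in this class, take 7.8 kcal/mol off its reaction energy at B3LYP/def2-SVP to estimate the one at B3LYP-D3(BJ)/def2-SVP; 1.9 kcal/mol is the margin, as far as that span reaches from the median; that margin is on the change of level alone. Applied to this step, the rule turns -20.0 kcal/mol into -27.8 kcal/mol (less 7.8 kcal/mol); the calculation at B3LYP-D3(BJ)/def2-SVP has -30.3 kcal/mol; the two values lie 2.5 kcal/mol apart, outside the margin.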